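`C1([N:8](C)C)(CN(c2c(cc3c(c(cn(c3c2)C2CC2)C(O)=O)=O)F)C1)C.C[CH2:4][Br:5]`

A: The bonds at stake are N8-C4 and C4-Br5, in `C1([N:8](C)C)(CN(c2c(cc3c(c(cn(c3c2)C2CC2)C(O)=O)=O)F)C1)C.C[CH2:4][Br:5]>>OC(c1c(c2c(n(C3CC3)c1)cc(c(F)c2)N1CC([N+:8](C)([CH2:4]C)C)(C1)C)=O)=O.[Br-:5]`.

B: Which of them forms and which breaks?

A: N8-C4 forms and C4-Br5 breaks. N8 is bonded to two methyl groups and to a ring carbon, and C4 is the methylene carbon of the bromoethane. That ring has four members. In the product N8 bears a formal positive charge and Br5 stands alone as bromide. What happens here is an SN2 attack on an alkyl halide by a tertiary amine.

B: How high is the saddle point of this step, in which kind of energy, and counted from where? Does one number serve for all of that?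

A: To begin with, barriers start from the isolated molecules, as gas-phase electronic energy, if nothing else is said. The origin of both geometries and energies is OrbMol v2, which is a neural network potential. The calculation gives the step a 26.7 kcal/mol barrier in electronic energy above the separate molecules. A single initial conformer stands behind the barrier.

B: And with free energy in place of electronic energy?

A: The same saddle point then carries a 42.5 kcal/mol barrier in free energy (298 K and 1 atm, low modes treated after Grimme) above the isolated molecules. The barrier measured from the isolated molecules rises by 15.8 kcal/mol once free energy replaces electronic energy.

B: What does the treatment of low modes amount to?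

A: Each vibration's entropy is taken between that of a plain oscillator and that of a free rotor, the softer vibrations lying closer to the rotor.

B: That covers the kind of energy. From where is the barrier counted, beside the isolated molecules?

A: The minimum of the two partners gives a second count, with a 34.2 kcal/mol barrier in electronic energy above the partners' complex. Counting from the complex of both partners instead of the separate molecules adds 7.5 kcal/mol to the electronic barrier.

B: And the free energy from that same minimum?

A: Here the saddle point has a 37.6 kcal/mol barrier in free energy above the complex of both partners. The potential imitates ωB97M-V in def2-TZVPD.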